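How far, and which way, is the barrier of this reaction corrected, and what margin belongs on a further reaction of its class? In `C[Se@:6](=[O:8])[CH2:7][CH2:3]C1CC1>>C[Se:6][OH:8].C1CC1[CH:3]=[CH2:7]`, Se6 carries a methyl group, the doubly bonded O8 and the methylene carbon C7, and C7 is joined to C3, which carries H3, a second hydrogen and a cyclopropyl group. The step drawn here, read from left to right, is a selenoxide syn elimination.

The reactant `C[Se@:6](=[O:8])[CH2:7][CH2:3]C1CC1` is a single neutral molecule with no formal charges as drawn. Se6 bears a stereo mark, and its three drawn groups are all different: the methyl group, O8 and the chain through C7. C7 holds two hydrogens beside its bonds to Se6 and C3. Reading along the drawn bonds gives the chain O8, Se6, C7, C3, H3, with each atom bonded to the next. The cyclopropyl group is a three-membered carbon ring, and it is drawn intact on both sides of the arrow. The methyl group also stands unchanged on both sides.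

Three bonds are made or broken, and two more change their order. H3-C3 breaks. C7-Se6 breaks. H3-O8 forms. C3-C7 rises to a double bond. Se6-O8 drops to a single bond. Two molecules result from the one reactant. In `C[Se:6][OH:8]`, Se6 bears the methyl group and O8, and O8 bears the former H3, with a single bond to Se6 as drawn. In `[CH2:7]=[CH:3]C1CC1`, C3 bears one hydrogen and the ring, and C7 is a methylene end with two hydrogens.

B3LYP-D3(BJ)/def2-SVP, gas phase, for energies, geometries and harmonic frequencies alike; in this class one molecule passes through the saddle point, and both barriers count from the reactant at its lowest located minimum. Vibrations keep half a quantum each even at absolute zero: the zero-point energy; its change on the way to the saddle point goes into the barrier. 19.5 kcal/mol in electronic energy, 15.8 kcal/mol with zero-point energy: a correction of -3.7 kcal/mol. 69 reactions of the class are counted: their median correction is -3.6 kcal/mol, and four of five run from -3.9 kcal/mol to -3.3 kcal/mol. A margin of 0.3 kcal/mol around the electronic barrier less 3.6 kcal/mol took in at least four in five of these reactions: keep it for a further reaction. Here: 19.5 kcal/mol less 3.6 kcal/mol leaves 15.9 kcal/mol, against 15.8 kcal/mol computed: 0.1 kcal/mol apart, inside the margin. This step's electronic barrier is better taken from ωB97M-V/def2-TZVP, which on the same geometries gives 27.3 kcal/mol.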